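Look at the drawing with me: `C[C:8](=[O:6])/[CH:1]=[C:7](/c1ccco1)[CH3:2]>>C/[C:8]([OH:6])=[CH:1]/[C:7](c1ccco1)=[CH2:2]`. Which groups sit at the reacting atoms? You find a methyl group and the carbonyl oxygen O6 on C8, one hydrogen on C1, and on C7 a furan ring, joined through the ring carbon next to the ring oxygen, beside the methyl carbon C2, which holds H2. As drawn, from left to right, this step is a [1,5] sigmatropic shift of hydrogen from a methyl group, cis to the carbonyl group, to the oxygen of an enone or enal, giving a dienol. What is the reactant, then? It is an enone: C8 bears O6 by a double bond, and C1, bonded to C8, is double-bonded to C7. Which atom moves? H2 leaves C2 and passes to O6: H2-C2 breaks, and H2-O6 forms. What happens to the bonds in between? C2-C7 rises to a double bond, C7-C1 drops to a single bond, C1-C8 rises to a double bond, and C8-O6 drops to a single bond. And the product? You now have a dienol: O6 is a hydroxyl oxygen on C8, and C2 is a methylene end on C7. No structure was relaxed in a solvent model: each such model acts on the gas-phase geometries as they are; each barrier stands above the reactant at its lowest located minimum; every barrier here is an electronic energy at B3LYP-D3(BJ)/def2-SVP. For this step the calculation gives a barrier of 27.7 kcal/mol in the gas phase and of 28.8 kcal/mol in a conductor-like polarizable continuum model of acetonitrile, and the shift is +1.1 kcal/mol. Looking at all 169 counted steps of this class, the median of the shifts is +1.1 kcal/mol, and +0.7 kcal/mol to +1.5 kcal/mol is the span of eight in ten; this step, itself counted, lies within that span. As for a further step of this class, to get the barrier in the conductor-like model of acetonitrile, add 1.1 kcal/mol to the one in the gas phase; the margin that goes with the estimate is 0.4 kcal/mol, the farthest that the span runs from its median; such a margin leaves the continuum model's own error aside. Put to this step, the rule gives 27.7 kcal/mol plus 1.1 kcal/mol, or 28.8 kcal/mol: to the tenth the barrier computed in the conductor-like model of acetonitrile; with nothing added the gap would be 1.1 kcal/mol.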